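In `C[C:9]1=CC[CH:8]=[C:4](C)[O:1]1>>C[C:9]1=CC[CH:8]1[C:4](C)=[O:1]`, C9-C8 has to be made and C9-O1 has to be broken. The bonds that change in this step: a carbon-carbon bond forms, a carbon-oxygen bond breaks, a carbon-oxygen single bond becomes a double bond and a carbon-carbon double bond becomes a single bond; the members of its class, steps that start from one molecule, drawn from a public data set and recomputed here, share this pattern. Membership goes by the changing bonds and by which of them share an atom, not by what else the molecule bears; the largest member has 10 non-hydrogen atoms.

What does the reactant hold at these atoms? It is a six-membered ring of five carbons and one oxygen, O1, which is bonded to C9 and C4. C9 bears a methyl group and a double bond to a ring carbon with one hydrogen. C4 bears a methyl group and a double bond to C8, and C8 carries one hydrogen. A methylene carbon links C8 to that ring carbon.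

How far apart stand the two atoms of the new bond? C9 and C8 are three bonds apart in the reactant, whichever way round the ring one counts.

What becomes of the other two bonds? C4-O1 rises to a double bond and C4-C8 drops to a single bond. At the saddle point the reacting atoms C9, C8, C4 and O1 form a ring of four atoms.

What is new in the product? It has a ring of four carbons: C9, C8 and the two unlabelled carbons. C8 now bears an acetyl group, built from C4, its methyl group and O1, and O1 is bonded to C4 alone.

Gas phase, electronic energies, barriers from the minimum at the reactant end of the path; the geometries come from B3LYP-D3(BJ)/def2-SVP. -4.6 kcal/mol: by so much this step's barrier moves from M06-2X/def2-TZVP, 93.4 kcal/mol, to ωB97M-V/def2-TZVP, 88.8 kcal/mol. Its class, 82 steps computed alike, has a median of -3.0 kcal/mol for that change, with eight of ten from -3.8 kcal/mol to -1.1 kcal/mol: this step lies under the lower end of that span. For a next step computed alike expect the barrier at ωB97M-V/def2-TZVP within 1.9 kcal/mol of its barrier at M06-2X/def2-TZVP plus the class's median: of the steps counted, eight of ten or more bear that out. This step itself: 93.4 kcal/mol at M06-2X/def2-TZVP against 88.8 kcal/mol at ωB97M-V/def2-TZVP, 4.6 kcal/mol apart; with the median added 90.4 kcal/mol, 1.6 kcal/mol apart: within the allowance; that allowance is the span's longer side from the median: a step can lie beyond the end nearer the median and within the allowance. This step is one of the 82 steps counted.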